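`COc1cc[c:4]([C:1](=[O:5])[N:6]2[CH2:2]/C(=C\c3ccc(Cl)cc3)C(=O)/C(=C/c3ccc(Cl)cc3)[CH2:7]2)[cH:3]c1`

We begin at C1-N6, the bond that turns, and we put the whole molecule on the board: `COc1cc[c:4]([C:1](=[O:5])[N:6]2[CH2:2]/C(=C\c3ccc(Cl)cc3)C(=O)/C(=C/c3ccc(Cl)cc3)[CH2:7]2)[cH:3]c1`. What happens here is a rotation about the carbon-nitrogen bond in a tertiary amide. On one end of that bond, C1 carries the carbonyl oxygen O5 and the ring carbon C4. C4 belongs to a benzene ring with a methoxy group across from it, and C3 is one of its ring neighbours. On the other end, N6 is a member of a piperidinone ring, with the ketone carbon directly across from it. Its ring neighbours C2 and C7 are methylene groups, drawn alike, and each leads to a ring carbon bearing an exocyclic double bond to a chlorobenzylidene arm. Both energies and geometries were produced by OrbMol v2, a neural network potential.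

The drawing leaves us several questions. Which of C2 and C7 lies on the side of O5, and does that change? How far do the torsions travel, and where do the two methylene groups go at the top? Does C1-N6 stretch on the way up? Does N6 hold its shape or fold? Does the methoxyphenyl ring sit idle or join in? And what does the climb cost?

We take the torsions first. The side of O5 is held by C7 at the outset and by C2 at the finish. At the top the torsion angle O5-C1-N6-C7 comes to 60°; it is about -10° at the outset and about 150° at the finish. The dihedral angle O5-C1-N6-C2 goes from about -150° through -65° at the top to about 5°. At the top both groups on N6 lean toward O5, one on each face of the carbonyl plane.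

Now we look at the amide bond and its nitrogen. C1-N6 is 1.38 Å at the outset, 1.44 Å at the top and 1.38 Å at the finish. The total of the bond angles around N6 reads about 335° at the top, against 347° at the outset and 352° at the finish.

Then we move to the aryl end. A turn about C4-C1 comes with the motion. The departure from flat about C4-C1 reads about 0° at the top, against about 45° at the outset and about 45° at the finish. C1-C4 stands at 1.48 Å at the top, against 1.49 Å at the outset and 1.50 Å at the finish.

Last come the energies. Barriers count from the starting form, as gas-phase electronic energy. The climb costs a barrier of 16.2 kcal/mol. The path was followed from one starting conformer. The second minimum sits 2.1 kcal/mol above the first. OrbMol v2 approximates ωB97M-V/def2-TZVPD. Beside the barrier we also write 14.1 kcal/mol for the reverse step. Only one of the two ways over the top was calculated.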